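The bonds to be made in `O=S(=O)(c1ccccc1)[CH:3]=[N+:4]=[N-:9].CS[C:8]#[CH:7]>>CS[C:8]1=[CH:7][N:9]=[N:4][C@@H:3]1S(=O)(=O)c1ccccc1` are C3-C8 and N9-C7, and no bond is drawn as broken. As drawn, from left to right, this step is a 1,3-dipolar cycloaddition of a diazo compound to an alkyne. The diazo compound `[N-:9]=[N+:4]=[CH:3]S(=O)(=O)c1ccccc1` contains a chain of three reacting atoms, C3, N4 and N9. C3 carries one hydrogen and a phenylsulfonyl group, attached through sulfur; that sulfur also bears two doubly bonded oxygens and the phenyl ring. N4 bears the formal positive charge and N9, the open end of the chain, bears the formal negative charge. The alkyne `[CH:7]#[C:8]SC` brings two reacting atoms, C8 and C7, joined by a triple bond. C8 carries a sulfur atom with a methyl group on it, and C7 is the terminal carbon with one hydrogen. The drawn pairing joins the sulfonyl-bearing C3 to the sulfur-bearing C8, and the end nitrogen N9 to the hydrogen-bearing C7. C3-N4 drops to a single bond, and C8-C7 is a double bond in place of a triple bond. N9-N4 is drawn as a double bond on both sides of the arrow. The product `CS[C:8]1=[CH:7][N:9]=[N:4][C@@H:3]1S(=O)(=O)c1ccccc1` is a five-membered ring of C3, N4, N9, C7 and C8, with no formal charges. C3 now has four single bonds, to its hydrogen, the sulfonyl sulfur, N4 and C8, and is drawn with a defined configuration. C8 bears the methyl-substituted sulfur and C7 bears its hydrogen. Gas phase, electronic energies, barriers from the separated molecules; the geometries come from B3LYP-D3(BJ)/def2-SVP. 9.8 kcal/mol at B3LYP-D3(BJ)/def2-SVP, 16.4 kcal/mol at ωB97M-V/def2-TZVP: this step's barrier moves by +6.6 kcal/mol between the two. Eight of ten of the 226 steps of its class computed alike show a move between +2.8 kcal/mol and +6.4 kcal/mol, with a median of +3.7 kcal/mol: this step lies over the upper end of that span. In eight of ten or more of these steps the class's median, added to the barrier at B3LYP-D3(BJ)/def2-SVP, gave the barrier at ωB97M-V/def2-TZVP to within 2.7 kcal/mol: on a next step of the class computed alike allow for that much. Held against this step: the sum, 13.5 kcal/mol, lies 2.9 kcal/mol from the barrier at ωB97M-V/def2-TZVP, 16.4 kcal/mol: outside the allowance.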